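Take the two alkynes as you would draw them on the board: `C[C:5]#[C:4]CC(=O)OC` and `C[C:5]#[C:4]c1ncco1`. Both carry a methyl group on C5. The group that varies stands on C4, an atom that gains a bond. In the (methoxycarbonyl)methyl member, a methylene carbon lies between C4 and the ester group. In the oxazol-2-yl member, the ring is bonded directly to C4. The partner in both cases is methyl azide, `CN=[N+]=[N-]`. Here is the first reaction as drawn: `C[N:3]=[N+:7]=[N-:9].COC(=O)C[C:4]#[C:5]C>>COC(=O)C[c:4]1[n:9][n:7][n:3](C)[c:5]1C`. In both members N3-C5 and N9-C4 form, and a triazole ring closes.

What would you predict from the drawing alone? The forecaster reasoned that the saturated carbon would insulate the ester from the triple bond. It expected C4 and C5 of that alkyne to behave like those of a plain dialkyl alkyne. The forecaster thought that the oxazol-2-yl ring would conjugate with the triple bond and lower the alkyne's empty orbital. It also expected the ring to spread the partial charge building up at C4. It concluded that the oxazol-2-yl member would have the lower barrier, and it guessed the size of the gap too.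

Unless the sentence names something else, read every energy as electronic energy at ωB97M-V/def2-TZVP on geometries from B3LYP-D3(BJ)/def2-SVP in the gas phase and every barrier as measured from the complex of the two partners. The blind forecast that the oxazol-2-yl member would have the lower barrier does not hold: the barrier in electronic energy above the complex of the two partners at ωB97M-V/def2-TZVP//B3LYP-D3(BJ)/def2-SVP in the gas phase for the oxazol-2-yl member, 24.7 kcal/mol, is higher than that for the (methoxycarbonyl)methyl member, 23.6 kcal/mol. As for the size of the gap, the blind forecast of 3.0 kcal/mol for the gap by which the oxazol-2-yl member would lie below the other, both barriers taken in electronic energy above the complex of the two partners at ωB97M-V/def2-TZVP//B3LYP-D3(BJ)/def2-SVP in the gas phase, came out 4.1 kcal/mol too large. So what does swapping the group do to the barrier? The barrier in electronic energy above the complex of the two partners at ωB97M-V/def2-TZVP//B3LYP-D3(BJ)/def2-SVP in the gas phase of the oxazol-2-yl member lies 1.1 kcal/mol above that of the (methoxycarbonyl)methyl member.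

Now open up each transition state. The reacting atoms form a ring of five atoms in both members. Bond orders are Wiberg bond orders in the IAO basis, at B3LYP-D3(BJ)/def2-SVP. Where on the path do you stand? The transition state is early in both members. How far has each new bond come? The two members are about the same in the share of its change in bond order that N3-C5 has made and the share of its change in bond order that N9-C4 has made, all at the transition state. Within each member, at the transition state of the (methoxycarbonyl)methyl member, N9-C4 and N3-C5 are about equally far along, and N3-C5 and N9-C4 are about equally far along at the transition state of the oxazol-2-yl member.

The varied group stands on C4. The bond to ask about now is N9-C4. N9-C4 at the transition state of the (methoxycarbonyl)methyl member, 2.17 Å, is shorter than that bond at the transition state of the oxazol-2-yl member, 2.23 Å. Turn to the other new bond, at the methyl-bearing carbon. N3-C5 at the transition state of the (methoxycarbonyl)methyl member, 2.28 Å, is longer than that bond at the transition state of the oxazol-2-yl member, 2.20 Å. Now compare the two bonds inside each structure. N9-C4 at the transition state of the (methoxycarbonyl)methyl member, 2.17 Å, is shorter than N3-C5, 2.28 Å. The other member shows N3-C5 at 2.20 Å and N9-C4 at 2.23 Å at the transition state of the oxazol-2-yl member.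

Where does each step end? The reaction energy in electronic energy between the minima at the two ends of the path at ωB97M-V/def2-TZVP//B3LYP-D3(BJ)/def2-SVP in the gas phase for the (methoxycarbonyl)methyl member, -73.0 kcal/mol, and that for the oxazol-2-yl member, -73.8 kcal/mol, are about the same.

Which distance at the transition state goes with the barrier?

In this pair the lower barrier in electronic energy above the complex of the two partners at ωB97M-V/def2-TZVP//B3LYP-D3(BJ)/def2-SVP in the gas phase goes with the shorter N9-C4 distance at the transition state.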